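`COCc1ccc(-[c:9]2[n:5][s:6][c:1](=O)[o:8]2)cc1`

A: On the left, C9 carries a benzene ring with a methoxymethyl group at its para position, and C1 carries an exocyclic oxygen. N5, S6 and O8 bear no substituent.

B: Show me both sides.

A: `COCc1ccc(-[c:9]2[n:5][s:6][c:1](=O)[o:8]2)cc1>>COCc1ccc([C:9]#[N+:5][S-:6])cc1.O=[C:1]=[O:8]`

B: Name the step.

A: As drawn, from left to right, this step is a loss of carbon dioxide from a 1,3,4-oxathiazol-2-one to a nitrile sulfide.

B: Which bonds change as drawn?

A: C9-O8 and S6-C1 break. On the right, C9-N5 is drawn triple and C1-O8 is drawn double, in the carbon dioxide.

B: What would one say of the cost from the structures alone?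

A: The forecaster reasoned that the ring enjoyed some delocalisation. It reasoned that both ring bonds had to be weakened on the way to a high-energy dipole.

B: And the balance of the two sides?

A: The forecaster thought that carbon dioxide was very stable and that the nitrile sulfide was an energetic species. It expected the electronic reaction energy to be uphill.

B: How high is the saddle point?

A: Energies are given in electronic energy at ωB97M-V/def2-TZVP//B3LYP-D3(BJ)/def2-SVP in the gas phase, unless something else is named, and a barrier is counted from the reactant at its lowest located minimum. The calculation finds a barrier in electronic energy above the reactant at its lowest located minimum at ωB97M-V/def2-TZVP//B3LYP-D3(BJ)/def2-SVP in the gas phase that comes to 41.4 kcal/mol. The blind forecast of 32.0 kcal/mol for the barrier in electronic energy above the reactant at its lowest located minimum at ωB97M-V/def2-TZVP//B3LYP-D3(BJ)/def2-SVP in the gas phase was 9.4 kcal/mol too low.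

B: Which kinds of energy come next?

A: The first term counts the vibration that a molecule keeps even in its lowest state.

B: And the step with that term?

A: The step shows a barrier in electronic energy with zero-point energy above the reactant at its lowest located minimum at ωB97M-V/def2-TZVP//B3LYP-D3(BJ)/def2-SVP in the gas phase that comes to 39.3 kcal/mol.

B: Enthalpy?

A: Enthalpy gives a barrier in enthalpy above the reactant at its lowest located minimum at ωB97M-V/def2-TZVP//B3LYP-D3(BJ)/def2-SVP in the gas phase that comes to 39.8 kcal/mol.

B: Free energy?

A: The harmonic treatment gives a barrier in free energy (harmonic, 1 atm) above the reactant at its lowest located minimum at ωB97M-V/def2-TZVP//B3LYP-D3(BJ)/def2-SVP in the gas phase that comes to 37.8 kcal/mol.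

B: And the low modes?

A: The treatment after Grimme gives a barrier in free energy (low modes after Grimme, 1 atm) above the reactant at its lowest located minimum at ωB97M-V/def2-TZVP//B3LYP-D3(BJ)/def2-SVP in the gas phase that comes to 38.3 kcal/mol.

B: The standard state?

A: The calculation holds a barrier in free energy (harmonic, 1 M) above the reactant at its lowest located minimum at ωB97M-V/def2-TZVP//B3LYP-D3(BJ)/def2-SVP in the gas phase that comes to 37.8 kcal/mol. Beside it stands a barrier in free energy (low modes after Grimme, 1 M) above the reactant at its lowest located minimum at ωB97M-V/def2-TZVP//B3LYP-D3(BJ)/def2-SVP in the gas phase that comes to 38.3 kcal/mol.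

B: Now keep the geometries and change the level.

A: Keeping the structures of the saddle point and of the minima on both sides as B3LYP-D3(BJ)/def2-SVP gave them, the barrier in electronic energy above the reactant at its lowest located minimum in the gas phase is 33.7 kcal/mol at B3LYP-D3(BJ)/def2-SVP, 40.2 kcal/mol at M06-2X/def2-TZVP, 40.7 kcal/mol at PBE0-D3(BJ)/def2-TZVP, 40.7 kcal/mol at ωB97X-D/def2-TZVP and 41.4 kcal/mol at ωB97M-V/def2-TZVP.

B: Counted against the geometry's own level?

A: Going from B3LYP-D3(BJ)/def2-SVP to M06-2X/def2-TZVP//B3LYP-D3(BJ)/def2-SVP, in electronic energy in the gas phase, raises the barrier, counted from the reactant at its lowest located minimum, by 6.5 kcal/mol. Going from B3LYP-D3(BJ)/def2-SVP to PBE0-D3(BJ)/def2-TZVP//B3LYP-D3(BJ)/def2-SVP, in electronic energy in the gas phase, raises the barrier, counted from the reactant at its lowest located minimum, by 7.0 kcal/mol. Going from B3LYP-D3(BJ)/def2-SVP to ωB97X-D/def2-TZVP//B3LYP-D3(BJ)/def2-SVP, in electronic energy in the gas phase, raises the barrier, counted from the reactant at its lowest located minimum, by 7.0 kcal/mol.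

B: Where does the step lead?

A: The path ends with a 17.3 kcal/mol reaction energy in electronic energy between the minima at the two ends of the path at ωB97M-V/def2-TZVP//B3LYP-D3(BJ)/def2-SVP in the gas phase. The same path has an 8.5 kcal/mol reaction energy in electronic energy between the minima at the two ends of the path at B3LYP-D3(BJ)/def2-SVP in the gas phase. The two sides show a 21.8 kcal/mol reaction energy in electronic energy between the separate, relaxed molecules of the two sides at ωB97M-V/def2-TZVP//B3LYP-D3(BJ)/def2-SVP in the gas phase. The blind forecast of 10.0 kcal/mol for the reaction energy in electronic energy between the separate, relaxed molecules of the two sides at ωB97M-V/def2-TZVP//B3LYP-D3(BJ)/def2-SVP in the gas phase was 11.8 kcal/mol too low.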